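The question is which bonds this step changes, where the step stands in its class, and what margin a further step of the class needs.

On the left of `CC(C)(C)O[C:2]1=[CH:9][C:3](=O)[C@@H:5]1C#N>>CC(C)(C)O/[C:2]([CH:9]=[C:3]=O)=[CH:5]\C#N`, C5 carries a cyano group and one hydrogen, C2 carries a tert-butoxy group through its oxygen, C9 carries one hydrogen, and C3 carries the carbonyl oxygen.

As drawn, from left to right, this step is an electrocyclic ring opening of a cyclobutenone to a vinylketene.

The reactant is a single ring of four carbons, holding a ketone and one carbon-carbon double bond. Within that ring, C2 is double-bonded to C9, C9 is joined to C3, C3 to C5, and C5 back to C2. C5 is the one stereocentre of the reactant.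

On the right stands an open chain with no ring in it. C3-C5 breaks. No new bond joins atoms that were unbonded on the left. C3-C9 rises to a double bond, and C3 then has two double bonds, one to its oxygen and one to C9. C9-C2 drops to a single bond, and C2-C5 rises to a double bond. The chain runs from the ketene oxygen through C3, C9, C2 and C5 to the cyano group, with the tert-butoxy group as its one branch, at C2. C5 is no stereocentre in the product; as drawn, its cyano group and the tert-butoxy oxygen on C2 stand on the same side of the C2-C5 double bond.

The energies are electronic, in the gas phase; reaction energies are differences between the minima at the two ends of the path; one set of geometries, optimised at B3LYP-D3(BJ)/def2-SVP, serves both levels.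

The reaction energy of this step is -1.0 kcal/mol at B3LYP-D3(BJ)/def2-SVP, -2.5 kcal/mol at B3LYP-D3(BJ)/def2-TZVP, a shift of -1.5 kcal/mol.

Among the 127 steps counted for this class, shifts run from -2.2 kcal/mol to -1.0 kcal/mol in eight cases of ten, with a median of -1.7 kcal/mol; this step is among those counted and lies inside that span.

For a further step in this class, the class's rule gives its reaction energy at B3LYP-D3(BJ)/def2-TZVP as the one at B3LYP-D3(BJ)/def2-SVP less 1.7 kcal/mol, usually to within 0.7 kcal/mol, that span's farthest reach from its median; it is the shift's spread that the margin measures: how near either level comes to the true value is another matter.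

Worked on this step, -1.0 kcal/mol less 1.7 kcal/mol makes -2.7 kcal/mol; the value computed at B3LYP-D3(BJ)/def2-TZVP is -2.5 kcal/mol, 0.2 kcal/mol away, inside the margin.

How often such an estimate holds was counted on some computed cases of the class; for further cases it may hold less often.

On the same geometries the more reliable ωB97M-V/def2-TZVP gives this step a reaction energy of +2.0 kcal/mol. Whether the step is uphill or downhill therefore depends on the level.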